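The question is how high the barrier of this step stands and how long the changing bonds are at the transition state: `c1c(Cl)ccc(c1)O[C@@H](Cc1ccc(cc1)Br)[C@@]([NH2+:9]CCC)([O-:8])OCC(F)(F)F.c1[c:5]([nH:3]ccc1)=[O:1]>>[OH:8][C@@](OCC(F)(F)F)([C@H](Cc1ccc(Br)cc1)Oc1ccc(cc1)Cl)[NH:9]CCC.[OH:1][c:5]1[n:3]cccc1`

The forecaster saw the structures and the bonds that change, and it saw no number of the calculation. As drawn, N9 in the substrate carries the positive charge and bears H9, while O8 carries the negative charge, and both atoms stand on the same carbon. In the pyridone, N3 bears H3 and O1 is doubly bonded to C5. Two bonds form, O8-H3 and H9-O1, and two break, N9-H9 and N3-H3, while O1-C5 turns into a single bond. As drawn, the step is a proton relay via 2-pyridone which converts a zwitterionic tetrahedral adduct into the neutral one.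

The forecaster reasoned that the charge separation in the substrate would be very costly. It argued that neutralising the charges should more than pay for the change of tautomer. The forecaster judged that the trifluoroethoxy and aryloxy groups would weaken the base at O8 only somewhat. It expected O8 to remain a very strong base and the hydrogen on N9 to remain strongly acidic. The forecaster pictured short contacts in both directions in the reactants, and it expected the heavy atoms to stay close to where they were. It thought that loss of zero-point energy in the moving protons should ease the barrier further. The forecaster concluded that the barrier should be easy to surmount.

For the geometry, the forecaster reasoned that O8 would drive the step, so H3 should be the more advanced proton. H3 was expected to stretch well beyond a normal bond to N3 without leaving it. H9 was expected to be less advanced and closer to N9. Its contact to O1 should be short and should stop before a covalent bond.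

The energies and geometries stem from a neural network potential named OrbMol v2. Gas-phase free energy (Grimme's treatment of low modes, 1 atm and 298 K) is meant, counted from the minimum on the reactant side, if nothing else is said; in that minimum the molecules form one complex.

How high is the step? The calculation yields a barrier that comes to 1.3 kcal/mol. The blind guess of 3.0 kcal/mol for the barrier proved 1.7 kcal/mol too high. The step as a whole has a -1.2 kcal/mol reaction energy from the first minimum to the last, the products staying together as one complex. One initial conformer stands behind the barrier.

The proton H3 is the next question. The reactants show N3-H3 of length 1.05 Å at the path's reactant end, and the saddle point shows an N3-H3 length of 1.35 Å at the saddle point. The forecast of 1.25 Å for N3-H3 ended up 0.10 Å too short. The partner bond of H3 comes out with O8-H3 measuring 1.16 Å at the saddle, against an O8-H3 distance of 0.99 Å at the end of the path.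

Wiberg bond orders were computed with GFN2-xTB. The saddle point carries an N3-H3 bond order of 0.37 in the transition structure and an O8-H3 bond order of 0.50.

The proton H9 remains. Its bond to N9 appears in the reactants with N9-H9 measuring 1.04 Å at the path's start, and the saddle point has N9-H9 measuring 1.09 Å at the saddle. In that same structure stand an N9-H9 bond order of 0.71 and an H9-O1 bond order of 0.18, and the carbon-oxygen bond of the pyridone ring shows an O1-C5 bond order of 1.38. The contact of H9 with O1 closes the answer. The product has an H9-O1 separation of 1.00 Å at the path's product end, and the saddle point has H9-O1 at 1.52 Å at the saddle point. The forecast of 1.40 Å for H9-O1 lay 0.12 Å too short. The potential approximates ωB97M-V/def2-TZVPD. To match DFT on steps of this kind, the energy of the saddle point was lowered by three tenths of a kcal/mol.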